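As drawn, the reactant `N/[C:8](N[CH:3]=[O:5])=[CH:4]\O` carries an amino group on C8 and a hydroxyl group on C4, the two carbons of a double bond. C8 is also bonded to a nitrogen atom that bears the formyl group made of C3 and O5. The product `N[C:8]12N[CH:3]1[O:5][CH:4]2O` is bicyclic. Two bonds are new in it: C8-C3 forms and C4-O5 forms. With them C8, C3, O5 and C4 make a ring of four atoms. The linking nitrogen already joins C8 and C3, so a ring of three atoms arises as well, and the two rings share the bond C8-C3. In the drawn structures C8-C4 drops to a single bond, and C3-O5 drops to a single bond.

What would one expect from these structures alone? The forecaster reasoned that the bonds to be made would pair like with like in polarity, so that no polar route should be open. It reasoned further that the delocalization of the reactant would have to be given up and that the product would be costly in its fused small rings. On that ground the forecaster expected a very high barrier. The forecaster also expected a late transition state, with both new bonds developed and the double bonds largely gone. On the sequence, the forecaster thought that O5 would find C4 readily as the double bond began to twist. The forecaster held that C8-C3 should demand the harder pyramidalization and should close only afterwards. The path was expected to pass a single transition state yet to show two distinguishable stages.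

Following the path calls for two conventions. On the energies, the level is B3LYP-D3(BJ)/def2-SVP in the gas phase and the energies are given in electronic energy, unless something else is named; a barrier is counted from the minimum at the reactant end of the path. On the bonds, by bond order is meant the Wiberg bond order in the IAO basis, by charge the IAO charge.

The place to begin is the reactant end of the stretch, with attention to the two distances that are to become bonds. The calculation gives that at 3% of the stretch of the path in which the bonds change the electronic energy at B3LYP-D3(BJ)/def2-SVP in the gas phase is 44.8 kcal/mol above the minimum at the reactant end of the path, with C8-C3 at 2.02 Å (bond order 0.10), C4-O5 at 2.47 Å (0.03).

Where does the top of the profile lie? In the calculation, the transition state lies at 50% of the stretch of the path in which the bonds change. On its position, the blind forecast that the transition state would be late does not hold: judged by how far the bond changes have come, the transition state is central. The two new bonds can be compared there: at the transition state, C8-C3 is further along than C4-O5.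

The height of that point is the next question. The calculation gives a barrier of 80.4 kcal/mol in electronic energy above the minimum at the reactant end of the path at B3LYP-D3(BJ)/def2-SVP in the gas phase. On the same geometries the second functional gives a barrier of 76.1 kcal/mol in electronic energy above the minimum at the reactant end of the path at ωB97M-V/def2-TZVP//B3LYP-D3(BJ)/def2-SVP in the gas phase. As to the estimate, the blind forecast of 58.0 kcal/mol for the barrier in electronic energy above the minimum at the reactant end of the path at B3LYP-D3(BJ)/def2-SVP in the gas phase came out 22.4 kcal/mol too low.

Beyond the top, the same two distances are worth reading again near the product end of the stretch. There the calculation gives that at 95% of the stretch of the path in which the bonds change the electronic energy at B3LYP-D3(BJ)/def2-SVP in the gas phase is 60.8 kcal/mol above the minimum at the reactant end of the path, with C8-C3 at 1.45 Å (bond order 0.95), C4-O5 at 1.67 Å (0.76).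

Two questions on the course of the path remain. How is each new bond placed along the stretch? In the calculation C8-C3 reaches half of its change at 39% of the stretch of the path in which the bonds change, and C4-O5 reaches half of its change at 60% of that stretch. On the sequence, the blind forecast that C4-O5 would change before C8-C3 along the path is one that the numbers lean against: they put C8-C3 ahead, though not by enough on every measure for a firm call. On the number of stages, the forecast that the path would run in two stages does not hold: along the path the bonds change in one stage.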